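`COC[C@@H:5]1[CH2:2][C:3](c2ccccc2)=[N:4]1`

Notes to self on this step. C5 carries a hydrogen and a methoxymethyl group, C3 carries a phenyl group, and C2 is a bare methylene joined to both of them. The reaction as drawn is `COC[C@@H:5]1[CH2:2][C:3](c2ccccc2)=[N:4]1>>COC/[CH:5]=[N:4]/[C:3](c1ccccc1)=[CH2:2]`. The drawn reactant has a four-membered ring, and the drawn product has lost it. C2-C5 breaks. C2-C3 rises to a double bond, N4-C5 rises to a double bond, and C3-N4 drops to a single bond. The phenyl group stays on C3 and the methoxymethyl group stays on C5, so the product is an open chain with the groups on the two carbons next to its nitrogen. The step drawn here, read from left to right, is a four-electron ring opening of a 1-azetine.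

The saddle point and the minima on both sides were optimised at B3LYP-D3(BJ)/def2-SVP. Every other level in these notes is a single point on those optimised structures. So three things are open. How high is the barrier at each level? Where do the two sides of the step lie relative to each other at each level? And how far does each other level's barrier sit from the barrier at the level of the geometry?

Energies are given in electronic energy at B3LYP-D3(BJ)/def2-SVP in the gas phase, unless something else is named, and a barrier is counted from the reactant at its lowest located minimum. Barriers come first. The level that found the structures yields a barrier in electronic energy above the reactant at its lowest located minimum at B3LYP-D3(BJ)/def2-SVP in the gas phase that comes to 33.6 kcal/mol. Dropping to a small basis set of the older kind, the calculation has a barrier in electronic energy above the reactant at its lowest located minimum at B3LYP/6-31G(d)//B3LYP-D3(BJ)/def2-SVP in the gas phase that comes to 33.6 kcal/mol. Next comes a barrier in electronic energy above the reactant at its lowest located minimum at B3LYP-D3(BJ)/def2-TZVP//B3LYP-D3(BJ)/def2-SVP in the gas phase that comes to 31.4 kcal/mol. With that basis set kept and a new functional, the step shows a barrier in electronic energy above the reactant at its lowest located minimum at PBE0-D3(BJ)/def2-TZVP//B3LYP-D3(BJ)/def2-SVP in the gas phase that comes to 34.4 kcal/mol. The same basis set again carries a barrier in electronic energy above the reactant at its lowest located minimum at ωB97M-V/def2-TZVP//B3LYP-D3(BJ)/def2-SVP in the gas phase that comes to 35.4 kcal/mol. A different basis set closes the set of six, with a barrier in electronic energy above the reactant at its lowest located minimum at ωB97X-D/6-311+G(d,p)//B3LYP-D3(BJ)/def2-SVP in the gas phase that comes to 36.6 kcal/mol.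

Now the two ends of the step, in the same order of levels. The starting entry is a reaction energy of -2.4 kcal/mol in electronic energy between the separate, relaxed molecules of the two sides at B3LYP-D3(BJ)/def2-SVP in the gas phase. The second entry is a reaction energy of -1.3 kcal/mol in electronic energy between the separate, relaxed molecules of the two sides at B3LYP/6-31G(d)//B3LYP-D3(BJ)/def2-SVP in the gas phase. Then there is a reaction energy of -4.4 kcal/mol in electronic energy between the separate, relaxed molecules of the two sides at B3LYP-D3(BJ)/def2-TZVP//B3LYP-D3(BJ)/def2-SVP in the gas phase. After that comes a reaction energy of 1.4 kcal/mol in electronic energy between the separate, relaxed molecules of the two sides at PBE0-D3(BJ)/def2-TZVP//B3LYP-D3(BJ)/def2-SVP in the gas phase. The fifth entry is a reaction energy of 0.6 kcal/mol in electronic energy between the separate, relaxed molecules of the two sides at ωB97M-V/def2-TZVP//B3LYP-D3(BJ)/def2-SVP in the gas phase. The calculation ends this series with a reaction energy of 1.9 kcal/mol in electronic energy between the separate, relaxed molecules of the two sides at ωB97X-D/6-311+G(d,p)//B3LYP-D3(BJ)/def2-SVP in the gas phase.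

Last, each barrier against the one at the level of the geometry, order unchanged. To begin, going from B3LYP-D3(BJ)/def2-SVP to B3LYP/6-31G(d)//B3LYP-D3(BJ)/def2-SVP, in electronic energy in the gas phase, moves the barrier, counted from the reactant at its lowest located minimum, by 0.0 kcal/mol, which counts as about the same. Next, going from B3LYP-D3(BJ)/def2-SVP to B3LYP-D3(BJ)/def2-TZVP//B3LYP-D3(BJ)/def2-SVP, in electronic energy in the gas phase, lowers the barrier, counted from the reactant at its lowest located minimum, by 2.2 kcal/mol. Then, going from B3LYP-D3(BJ)/def2-SVP to PBE0-D3(BJ)/def2-TZVP//B3LYP-D3(BJ)/def2-SVP, in electronic energy in the gas phase, moves the barrier, counted from the reactant at its lowest located minimum, by 0.8 kcal/mol, which counts as about the same. After that, going from B3LYP-D3(BJ)/def2-SVP to ωB97M-V/def2-TZVP//B3LYP-D3(BJ)/def2-SVP, in electronic energy in the gas phase, raises the barrier, counted from the reactant at its lowest located minimum, by 1.8 kcal/mol. And to finish, going from B3LYP-D3(BJ)/def2-SVP to ωB97X-D/6-311+G(d,p)//B3LYP-D3(BJ)/def2-SVP, in electronic energy in the gas phase, raises the barrier, counted from the reactant at its lowest located minimum, by 3.0 kcal/mol.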